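In `CC(=O)[CH:3]=[N+:1]=[N-:5]`, the carbon C3 carries one hydrogen and an acetyl group, whose carbonyl carbon is bonded directly to C3, and it is also joined to a chain of two nitrogen atoms, N1 and N5. N1 bears the formal positive charge, and N5, the terminal atom, bears the formal negative charge. In `C[C:9]1=[C:4](C)C(=O)OC1=O`, the alkene carbons C4 and C9 each carry one methyl group and one carbonyl carbon. The two alkene carbons belong to a five-membered cyclic anhydride, whose ring consists of C4, C9, the two carbonyl carbons and the oxygen atom between them. As drawn, C4 and C9 bear the same pair of groups. The reaction as drawn is `CC(=O)[CH:3]=[N+:1]=[N-:5].C[C:9]1=[C:4](C)C(=O)OC1=O>>CC(=O)[C@@H:3]1[N:1]=[N:5][C@:4]2(C)C(=O)OC(=O)[C@:9]12C`. As drawn, from left to right, this step is a 1,3-dipolar cycloaddition of a diazo compound to an alkene. Two bonds form: C3-C9 joins the diazo carbon to one alkene carbon, and N5-C4 joins the terminal nitrogen to the other. C3-N1 drops to a single bond, and C9-C4 drops to a single bond. N1-N5 is drawn as a double bond on both sides of the arrow. The acetyl group, the methyl groups and the anhydride's carbonyl groups and ring oxygen carry none of the bonds that change. New in `CC(=O)[C@@H:3]1[N:1]=[N:5][C@:4]2(C)C(=O)OC(=O)[C@:9]12C` is a five-membered ring of C3, N1, N5, C4 and C9, fused to the anhydride ring along C9-C4 and free of formal charges. C3 now bears its hydrogen, the acetyl group, N1 and C9, while C4 has gained N5 and C9 has gained C3 as a fourth carbon or nitrogen neighbour.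
Both barriers are electronic energies in the gas phase, counted from the separated molecules, on geometries from B3LYP-D3(BJ)/def2-SVP. This step's barrier reads 15.9 kcal/mol at B3LYP-D3(BJ)/def2-SVP and 20.8 kcal/mol at B3LYP-D3(BJ)/def2-TZVP, a move by +4.9 kcal/mol. Eight of ten of the 633 steps of its class computed alike show a move between +2.1 kcal/mol and +4.3 kcal/mol, with a median of +2.9 kcal/mol: this step lies over the upper end of that span. A next step of this class computed alike: its barrier at B3LYP-D3(BJ)/def2-SVP plus the class's median, give or take 1.4 kcal/mol, is what to expect at B3LYP-D3(BJ)/def2-TZVP: it held in eight of ten or more of these steps. For this step the sum did not come within the allowance: 18.8 kcal/mol, 2.0 kcal/mol from its barrier at B3LYP-D3(BJ)/def2-TZVP.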